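Across `C[C@H:9]1[CH:3]=[C:7](C(F)F)[CH2:2][C:4](=O)[O:8]1>>C/[CH:9]=[CH:3]\[C:7](C(F)F)=[CH2:2].O=[C:4]=[O:8]`, two bonds have to break, C2-C4 and C9-O8, and the single ring of the reactant comes apart into two separate molecules. The reactant is a six-membered ring of five carbon atoms and one oxygen atom, with an ester group built into the ring. C4 is the carbonyl carbon of that ester, bonded to the ring oxygen O8 and to the methylene carbon C2. O8 links C4 to C9, a stereogenic carbon that bears a methyl group and one hydrogen. C9 is bonded to C3, which bears one hydrogen and is double-bonded to C7. C7 carries the difluoromethyl group, and its other ring neighbour is C2. C4 and O8 depart as carbon dioxide, in which O8-C4 rises to a double bond. In the carbon chain, C2-C7 and C3-C9 each rise to a double bond, and C7-C3 drops to a single bond. The new diene ends at C2 in a methylene group and at C9 in a double-bonded carbon that bears the methyl group and one hydrogen. This reaction's class has a card (the numbers of one class's reactions, counted together), which rests on 35 reactions of our own computing; each is, as drawn, a retro-hetero-Diels-Alder loss of carbon dioxide from a 3,6-dihydro-2-pyranone to a diene; all of them start from a 3,6-dihydro-2-pyranone with a methyl group at position 6 and a group at position 4; for each the path counted is the one that forms the new stereogenic double bond in the (Z) form. Measured from the minimum at the reactant end of the path, every barrier here is an electronic energy at ωB97M-V/def2-TZVP//B3LYP-D3(BJ)/def2-SVP in the gas phase. The card's barriers: median 47.4 kcal/mol; eight in ten from 45.7 kcal/mol to 49.8 kcal/mol. On its own members, one left out at a time, the card's estimate errs by 2.0 kcal/mol on the mean and stays within two kcal/mol for 63% of them. The card's estimate for this reaction, made without it, comes to 47.4 kcal/mol. This reaction's own calculation finds a barrier of 50.7 kcal/mol. Against the card's middle eight tenths this barrier lies over the span's upper end. By 3.3 kcal/mol the estimate is too low: a miss larger than the card's mean error, 2.0 kcal/mol. At the saddle point, C2-C4 measures 1.71 Å to 1.78 Å in eight of ten of the card's reactions, 1.75 Å by the card's estimate and 1.79 Å in the calculation; C9-O8 measures 2.24 Å to 2.30 Å in eight of ten of the card's reactions, 2.28 Å by the card's estimate and 2.25 Å in the calculation.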